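Look first at the groups on the alkene carbons. In `[N-:5]=[N+:2]=[O:1].CC(C)(C)[CH:8]=[CH2:9]>>CC(C)(C)[C@H:8]1[N:5]=[N:2][O:1][CH2:9]1` a tert-butyl group sits on C8, and C9 is a methylene end. In `[N-:5]=[N+:2]=[O:1].CN(C)C(=O)[CH:8]=[CH2:9]>>CN(C)C(=O)[C@@H:8]1[N:5]=[N:2][O:1][CH2:9]1` C8 carries a dimethylcarbamoyl group, joined through its carbonyl carbon, and C9 is again a methylene end. Both members share the partner `[N-:5]=[N+:2]=[O:1]`. Its oxygen O1 forms a bond to C9, its terminal nitrogen N5 forms a bond to C8, and a ring of five atoms closes. The one change sits directly on an atom that gains a bond.

What should this change do to the barrier? The forecaster reasoned that the tert-butyl group would donate electron density into the double bond. It expected the oxygen to attack the open end C9 and the alkyl group to stabilise positive charge at C8. The forecaster judged the dimethylcarbamoyl member to be mismatched, with N5 expected to prefer C9 and the oxygen C8. The forecaster argued that conjugation with the carbonyl would be partly lost at the transition state, and that charge at C8 would be unwelcome beside that group. The forecaster expected the tert-butyl alkene to have the lower barrier. It also reasoned that the dipole would be the main obstacle in both members, and that this would limit the gap between them.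

Unless the sentence names something else, read every energy as electronic energy at ωB97M-V/def2-TZVP on geometries from B3LYP-D3(BJ)/def2-SVP in the gas phase and every barrier as measured from the separated molecules. Start with the order of the two members. The blind forecast that the tert-butyl member would have the lower barrier does not hold: the barrier in electronic energy above the separated molecules at ωB97M-V/def2-TZVP//B3LYP-D3(BJ)/def2-SVP in the gas phase for the tert-butyl member, 29.1 kcal/mol, is higher than that for the dimethylcarbamoyl member, 26.0 kcal/mol. The blind forecast of 2.5 kcal/mol for the gap by which the tert-butyl member would lie below the other, both barriers taken in electronic energy above the separated molecules at ωB97M-V/def2-TZVP//B3LYP-D3(BJ)/def2-SVP in the gas phase, came out 5.6 kcal/mol too large.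

Across the change on C8, the barrier in electronic energy above the separated molecules at ωB97M-V/def2-TZVP//B3LYP-D3(BJ)/def2-SVP in the gas phase of the dimethylcarbamoyl member lies 3.1 kcal/mol below that of the tert-butyl member.

What do the two transition states look like? In both, the reacting atoms form a ring of five atoms. That of the dimethylcarbamoyl member is s-cis, its carbonyl oxygen on the same side of its bond to C8 as the double bond C9-C8. The bond to ask about next is N5-C8, on the carbon that carries the changed group. By bond order is meant the Wiberg bond order in the IAO basis, at B3LYP-D3(BJ)/def2-SVP. With that meaning in place, the two members are about the same in the N5-C8 distance and the mean share of their change in bond order that the two forming bonds have made, all at the transition state. Along the path, the transition state is central in both members.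

The other new bond is O1-C9, at the methylene end. Here the optimised structures differ: O1-C9 at the transition state of the dimethylcarbamoyl member, 2.00 Å, is shorter than that bond at the transition state of the tert-butyl member, 2.06 Å. How evenly do the two new bonds form? The synchronicity at the transition state of the tert-butyl member, 0.92, is smaller than that at the transition state of the dimethylcarbamoyl member, 0.99.

Where does the step end? The tert-butyl member ends as `CC(C)(C)[C@@H:8]1[CH2:9][O:1][N:2]=[N:5]1` and the dimethylcarbamoyl member as `CN(C)C(=O)[C@H:8]1[CH2:9][O:1][N:2]=[N:5]1`. In each ring the C8-C9 double bond has become single, O1 is singly bonded to N2, and N2 is doubly bonded to N5. For these two ends of the path, the reaction energy in electronic energy between the separate, relaxed molecules of the two sides at ωB97M-V/def2-TZVP//B3LYP-D3(BJ)/def2-SVP in the gas phase for the tert-butyl member, -13.3 kcal/mol, is lower than that for the dimethylcarbamoyl member, -11.7 kcal/mol.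

Last comes the pair of barriers that the calculation gives with the method behind the geometries. The barrier in electronic energy above the separated molecules at B3LYP-D3(BJ)/def2-SVP in the gas phase for the tert-butyl member, 23.6 kcal/mol, is higher than that for the dimethylcarbamoyl member, 21.1 kcal/mol.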